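We have two bonds to make and one to break in `Fc1cccc(C[C:6]#[CH:7])c1.C[B:2](Cl)[Cl:8]>>C[B:2](Cl)/[C:6](Cc1cccc(F)c1)=[CH:7]\[Cl:8]`: C6-B2 forms, C7-Cl8 forms and B2-Cl8 breaks. Let us read the board slowly. C6-C7 is drawn triple on the left and double on the right. C6 carries the methylene group that links it to the ring with the fluorine, and C7 is the terminal carbon with its hydrogen. Boron keeps its methyl group and its other chlorine, and it ends up bonded to C6. Cl8 starts on boron and ends up on C7.

As drawn, from left to right, this step is a haloboration of an alkyne, boron and the halogen adding to one side over four centres.

The drawing gives us atoms and bonds, and a height has to come from the calculation. The saddle point and the minima on both sides are optimised at B3LYP-D3(BJ)/def2-SVP in gas phase, and every other level is a single point on those structures. So we have some open questions. How high is the saddle point at each level? How far apart do the two ends of the path lie? How far does each number differ from the one at the level of the optimisation?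

What follows is electronic energy at B3LYP-D3(BJ)/def2-SVP in the gas phase, with each barrier counted from the complex of the two partners, wherever nothing else is named. We start a column on the board with a barrier of 21.2 kcal/mol at B3LYP-D3(BJ)/def2-SVP in the gas phase, in electronic energy, above the complex of the two partners. Beside it we write a barrier of 24.0 kcal/mol at B3LYP/def2-SVP//B3LYP-D3(BJ)/def2-SVP in the gas phase, in electronic energy, above the complex of the two partners. The next entry is a barrier of 23.1 kcal/mol at B3LYP-D3(BJ)/def2-TZVP//B3LYP-D3(BJ)/def2-SVP in the gas phase, in electronic energy, above the complex of the two partners. Then comes a barrier of 22.5 kcal/mol at M06-2X/6-31G(d)//B3LYP-D3(BJ)/def2-SVP in the gas phase, in electronic energy, above the complex of the two partners. The column closes with a barrier of 22.9 kcal/mol at ωB97M-V/def2-TZVP//B3LYP-D3(BJ)/def2-SVP in the gas phase, in electronic energy, above the complex of the two partners.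

Now we draw a second column for the two ends of the path. It opens with a reaction energy of -10.7 kcal/mol at B3LYP-D3(BJ)/def2-SVP in the gas phase, in electronic energy, between the minima at the two ends of the path. Beside it we write a reaction energy of -8.4 kcal/mol at B3LYP/def2-SVP//B3LYP-D3(BJ)/def2-SVP in the gas phase, in electronic energy, between the minima at the two ends of the path. The next entry is a reaction energy of -9.2 kcal/mol at B3LYP-D3(BJ)/def2-TZVP//B3LYP-D3(BJ)/def2-SVP in the gas phase, in electronic energy, between the minima at the two ends of the path. Then comes a reaction energy of -11.0 kcal/mol at M06-2X/6-31G(d)//B3LYP-D3(BJ)/def2-SVP in the gas phase, in electronic energy, between the minima at the two ends of the path. The last entry is a reaction energy of -8.5 kcal/mol at ωB97M-V/def2-TZVP//B3LYP-D3(BJ)/def2-SVP in the gas phase, in electronic energy, between the minima at the two ends of the path.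

We go back to the barriers and take the differences one at a time, in the order of the first column. We begin with the dispersion term, the one thing that separates the first two entries. At B3LYP-D3(BJ)/def2-SVP, in electronic energy, the D3(BJ) dispersion term lowers the barrier, counted from the complex of the two partners, by 2.8 kcal/mol. For the third entry, from B3LYP-D3(BJ)/def2-SVP to B3LYP-D3(BJ)/def2-TZVP//B3LYP-D3(BJ)/def2-SVP the barrier, counted from the complex of the two partners, rises by 1.9 kcal/mol; both barriers are in electronic energy in the gas phase. For the fourth entry, from B3LYP-D3(BJ)/def2-SVP to M06-2X/6-31G(d)//B3LYP-D3(BJ)/def2-SVP the barrier, counted from the complex of the two partners, rises by 1.3 kcal/mol; both barriers are in electronic energy in the gas phase. And for the entry that closes the column, from B3LYP-D3(BJ)/def2-SVP to ωB97M-V/def2-TZVP//B3LYP-D3(BJ)/def2-SVP the barrier, counted from the complex of the two partners, rises by 1.7 kcal/mol; both barriers are in electronic energy in the gas phase.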